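Groups first, as drawn in `C/[C:1](=[CH:4]/[CH:3]=[N:9]/c1ccoc1)[O:8][SiH:2](C)C>>C[C:1](/[CH:4]=[CH:3]\[N:9](c1ccoc1)[SiH:2](C)C)=[O:8]`. On the left, C1 carries a methyl group and O8, and O8 carries Si2, a silicon atom that bears two methyl groups and one hydrogen. C1 is double-bonded to C4, C4 is single-bonded to C3, and C3 is double-bonded to N9. C4 and C3 each bear one hydrogen. N9 carries a furan ring, attached through a ring carbon that is not bonded to the ring oxygen. On the C4-C1 double bond, O8 and C3 stand on the same side as drawn.

As drawn, from left to right, this step is a 1,5-shift of a silyl group from oxygen to nitrogen.

The five atoms O8, C1, C4, C3 and N9 form the chain between the two ends that silicon links. In the reactant Si2 is bonded to O8, and N9 has no bond to silicon. One bond forms, N9-Si2, and one breaks, O8-Si2. Si2 keeps both methyl groups and its hydrogen. Along the chain, the bond orders alternate the other way: C1-O8 rises to a double bond, C4-C1 drops to a single bond, C3-C4 rises to a double bond, and N9-C3 drops to a single bond. The methyl group on C1 and the furan ring on N9 stay attached throughout.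

The product is a methyl ketone with O8 as its carbonyl oxygen, free of silicon. N9 now bears Si2, the furan ring and C3, all through single bonds. C1 and N9 stand on the same side of the new C3-C4 double bond as drawn.

Counted from the reactant at its lowest located minimum; in this class one molecule passes through the saddle point; all at B3LYP-D3(BJ)/def2-SVP in the gas phase, the geometries and harmonic frequencies too.

Added here is the change in zero-point energy, the energy that a molecule's vibrations keep even at absolute zero.

A correction of +0.5 kcal/mol leads from 5.1 kcal/mol in electronic energy to 5.6 kcal/mol with zero-point energy.

Over 46 counted reactions of the class: a median of +0.5 kcal/mol, +0.3 kcal/mol to +0.9 kcal/mol for four in five.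

Adding 0.5 kcal/mol to the electronic barrier of each of these reactions gave the one with zero-point energy to within 0.4 kcal/mol in at least four cases in five: the margin to keep.

Here: 5.1 kcal/mol plus 0.5 kcal/mol makes 5.6 kcal/mol, against 5.6 kcal/mol computed: 0.0 kcal/mol apart, inside the margin.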